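Let us put the step on the board: `F[C:3]([CH:8]=[CH2:6])=[CH2:4].C/[N:2]=[CH:1]/C1OCCO1>>C[N:2]1[CH2:6][CH:8]=[C:3](F)[CH2:4][C@H:1]1C1OCCO1`. On the left, fluorine sits on C3, an inner carbon of the four-carbon chain. C4 beside it is a methylene end, and C6 is the methylene end at the far side of the chain. In the other molecule N2 carries a methyl group, and C1 carries one hydrogen and a five-membered ring with two oxygens. As drawn, from left to right, this step is a hetero-Diels-Alder reaction of a diene with a heterodienophile.

Reading both sides, C4-C1 forms and C6-N2 forms. C3-C8 rises to a double bond, while C4-C3, C8-C6 and C1-N2 each drop to a single bond. The product holds a new six-membered ring of N2, C6, C8, C3, C4 and C1. The saddle point we are looking at is exo, with the reacting atoms in a ring of six atoms.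

The saddle point and the minima on both sides were optimised at B3LYP-D3(BJ)/def2-SVP, and every other level here is a single point on those geometries. So how high is the barrier to this ring closure, and how far does that number differ from level to level on the same structures? What does each level give for the step as a whole?

The setting, unless another is named: electronic energy, B3LYP-D3(BJ)/def2-SVP, the gas phase, with a barrier measured from the separated molecules. We begin where the structures were found, with a barrier of 12.9 kcal/mol above the separated molecules, in electronic energy at B3LYP-D3(BJ)/def2-SVP in the gas phase. For the whole step the calculation gives a reaction energy that comes to -37.1 kcal/mol between the separate, relaxed molecules of the two sides, in electronic energy at B3LYP-D3(BJ)/def2-SVP in the gas phase.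

We keep the structures and turn to the next level on the board, which gives a barrier of 16.2 kcal/mol above the separated molecules, in electronic energy at PBE0-D3(BJ)/def2-TZVP//B3LYP-D3(BJ)/def2-SVP in the gas phase. Beside it we write a reaction energy that comes to -38.5 kcal/mol between the separate, relaxed molecules of the two sides, in electronic energy at PBE0-D3(BJ)/def2-TZVP//B3LYP-D3(BJ)/def2-SVP in the gas phase. With B3LYP-D3(BJ)/def2-SVP as the reference, PBE0-D3(BJ)/def2-TZVP//B3LYP-D3(BJ)/def2-SVP gives a barrier, counted from the separated molecules, that is 3.3 kcal/mol higher, in electronic energy in the gas phase.

The remaining level on the board gives a barrier of 22.1 kcal/mol above the separated molecules, in electronic energy at ωB97X-D/def2-TZVP//B3LYP-D3(BJ)/def2-SVP in the gas phase. For the two sides of the arrow we write down a reaction energy that comes to -35.3 kcal/mol between the separate, relaxed molecules of the two sides, in electronic energy at ωB97X-D/def2-TZVP//B3LYP-D3(BJ)/def2-SVP in the gas phase. With B3LYP-D3(BJ)/def2-SVP as the reference, ωB97X-D/def2-TZVP//B3LYP-D3(BJ)/def2-SVP gives a barrier, counted from the separated molecules, that is 9.2 kcal/mol higher, in electronic energy in the gas phase.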